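Bonds to make and break come first, read by their atom labels off `c1coc([C:7]2=[CH:8][CH2:3][S:5][CH:2]=[CH:4]2)n1>>c1coc(/[C:7](=[CH:4]/[CH:2]=[S:5])[CH:8]=[CH2:3])n1`. As drawn, from left to right, this step is a six-electron ring opening of a 2H-thiopyran, in which the bond from sulfur to the saturated ring carbon breaks, to an open-chain thiocarbonyl compound with a cis middle double bond.

S5-C3 is the one bond to break, and no two atoms that stand apart on the left are joined by a new bond on the right. Each side is one neutral molecule, and both hold the same atoms. The left-hand molecule is a six-membered ring of five carbons and one sulfur, drawn with its two double bonds at C8-C7 and C4-C2. C3 is the ring's methylene carbon, with two hydrogens, and S5 is a sulfide sulfur between C3 and C2. C7 carries an oxazole ring, bonded through the ring carbon that stands between oxygen and nitrogen. C8, C2 and C4 carry one hydrogen each. The right-hand molecule is an open chain of six atoms, with C3 at one end and S5 at the other. S5-C2 rises to a double bond, and S5 ends up bonded to C2 alone. C3-C8 rises to a double bond, which makes C3 a methylene end. C7-C4 rises to a double bond. C8-C7 drops to a single bond, and C4-C2 drops to a single bond.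

Geometries, harmonic frequencies and energies are all computed at B3LYP-D3(BJ)/def2-SVP in the gas phase; the class is one in which one molecule becomes another; a reaction energy here is the product side's energy less the reactant side's, taken between the reactant and the product, each at its lowest located minimum; 298.15 K, every species an ideal gas at 1 atm. This step has an electronic reaction energy of 15.2 kcal/mol; in free energy it stands at 13.2 kcal/mol: a correction of -2.0 kcal/mol. The entropy term alone comes to -1.8 kcal/mol: as many molecules leave as entered, and what changes is mostly vibration; the rest of the correction, -0.2 kcal/mol, is zero-point energy and thermal enthalpy. Taking every class together, over 14,077 computed steps in which one molecule becomes another, none larger than 26 non-hydrogen atoms, 0.0 kcal/mol is the median correction, and from -1.7 kcal/mol to +2.8 kcal/mol lie four in five; a step of an unknown class can go by its electronic reaction energy alone, give or take 2.8 kcal/mol. The 290 steps counted for this class have their median correction at -2.8 kcal/mol, and four in five of the corrections lie between -3.5 kcal/mol and -2.0 kcal/mol; this step lies at the upper end of that range. With the class known, take 2.8 kcal/mol off a further step's electronic reaction energy to get the one in free energy, with a margin of 0.8 kcal/mol, that range's farthest reach from its median; it is the correction's spread that the margin measures: how accurate the reaction energy is at this level is another matter. This step by the coarser rule: 15.2 kcal/mol unchanged, against 13.2 kcal/mol from the calculation, a gap of 2.0 kcal/mol, inside that rule's margin of 2.8 kcal/mol. The class's rule yields 15.2 kcal/mol less 2.8 kcal/mol, that is 12.4 kcal/mol, and leaves 0.8 kcal/mol to the computed 13.2 kcal/mol: inside the class's margin of 0.8 kcal/mol; here the class's rule comes nearer.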